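The forecaster had the drawn structures and the list of changing bonds in front of it. It could not see any energy or any length from the calculation. The step as drawn is `C(C)(Oc1c([c:1](c2oc(c(N)c2c1C#N)C(C=C(C)C)=O)[Cl:5])Cl)=O.[n-:7]1cccc1>>c1[n:7](ccc1)-[c:1]1c(c(OC(=O)C)c(C#N)c2c(N)c(C(C=C(C)C)=O)oc21)Cl.[Cl-:5]`

The change drawn is an attack by an anionic nucleophile on an aromatic carbon that carries a halogen. In the substrate C1 carries Cl5, and the pyrrolide offers N7. C1-N7 forms and C1-Cl5 breaks.

The forecaster reasoned that the cyano group para to C1 could take up the negative charge in the ring. The forecaster thought that the second chlorine and the ester oxygen would add withdrawal, and that the acyl group would pull density from the whole ring system. It judged that the amino group and the furan oxygen would give some density back. The forecaster assumed that the pyrrolide would be a modest nucleophile and that chloride would be a decent leaving group. Attraction between the two partners on first contact should be partly given up on reaching C1, the forecaster argued. The forecaster expected some repulsion between the incoming lone pair and both the ortho chlorine and the furan oxygen. The forecaster pictured a substantially tetrahedral ring carbon at the transition state, with the new bond well formed and chloride only beginning to depart. The forecaster concluded with one figure for the barrier and one length for each changing bond.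

Now the calculation. The scale is gas-phase electronic energy, from the two partners' complex, save where noted. Behind the energies and structures stands OrbMol v2, which is a neural network potential.

How high is the climb? This step has a barrier of 8.0 kcal/mol. The blind guess of 16.0 kcal/mol for the barrier came out 8.0 kcal/mol too high. For the whole step, the calculation gives a reaction energy that comes to -38.3 kcal/mol between the two end minima, the products lying together as one complex. The barrier belongs to a single starting conformer.

Next come the two bonds themselves. Wiberg bond orders and charges are those of GFN2-xTB.

Take the bond to nitrogen. The product has a C1-N7 distance of 1.41 Å at the end of the path. The computed saddle point has a bond order of 0.27 for C1-N7 at the saddle point and C1-N7 at 2.18 Å at the saddle. The forecast of 1.87 Å for C1-N7 came out 0.31 Å too short.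

The carbon-chlorine bond remains. The reactant has C1-Cl5 at 1.72 Å at the path's start. The saddle point carries a bond order of 0.98 for C1-Cl5 at the saddle point and C1-Cl5 at 1.73 Å at the transition state. The forecast of 2.10 Å for C1-Cl5 came out 0.37 Å too long. The potential approximates ωB97M-V/def2-TZVPD. The energy of the saddle point was lowered by three tenths of a kcal/mol, to match DFT on similar steps.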